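`CC(C)[C:9]#[N+:4][O-:2].C/[CH:5]=[CH:6]/C`

Both reactions start from the same isopropyl nitrile oxide, `CC(C)[C:9]#[N+:4][O-:2]`, in which C9 carries the isopropyl group and is joined to N4, and N4 to the terminal oxygen O2. The alkene partner has a carbon-carbon double bond between C5 and C6, and C5 bears a methyl group in both members. The group on C6 is what varies: a methyl group in the methyl member, `C/[CH:5]=[CH:6]/C`, and a formyl group in the formyl member, `C/[CH:5]=[CH:6]/C=O`. In each reaction C9-C5 and O2-C6 form, and a ring of five atoms closes, as in the product `CC(C)[C:9]1=[N:4][O:2][C@@H:6](C=O)[C@@H:5]1C`. The varied group sits directly on an atom that gains a bond: C6 takes up O2.

From the structures alone, the formyl group would be expected to pull electron density out of the double bond. The forecaster reasoned that this would lower the energy of the empty orbital of the alkene and strengthen its interaction with the filled orbital of the nitrile oxide. A second methyl group was expected to give no such activation, and the forecaster thought that the alkene would then keep a high-lying empty orbital. The forecaster judged that the sizes of the two groups would largely cancel. The forecaster concluded that the formyl member would have the lower barrier, and it guessed a size for the gap.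

What follows is electronic energy at ωB97M-V/def2-TZVP on geometries from B3LYP-D3(BJ)/def2-SVP in the gas phase wherever nothing else is named, with each barrier counted from the separated molecules. The blind forecast that the formyl member would have the lower barrier holds: the barrier in electronic energy above the separated molecules at ωB97M-V/def2-TZVP//B3LYP-D3(BJ)/def2-SVP in the gas phase for the methyl member, 14.6 kcal/mol, is higher than that for the formyl member, 12.5 kcal/mol. Now the size of that difference. The blind forecast of 4.0 kcal/mol for the gap by which the formyl member would lie below the other, both barriers taken in electronic energy above the separated molecules at ωB97M-V/def2-TZVP//B3LYP-D3(BJ)/def2-SVP in the gas phase, came out 1.9 kcal/mol too large, which counts as a hit. In the calculation, the barrier in electronic energy above the separated molecules at ωB97M-V/def2-TZVP//B3LYP-D3(BJ)/def2-SVP in the gas phase of the methyl member lies 2.1 kcal/mol above that of the formyl member.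

Next come the two transition states. In what follows, by bond order is meant the Wiberg bond order in the IAO basis, at B3LYP-D3(BJ)/def2-SVP. The change was made on C6. The bond to ask about next is O2-C6, which reaches that carbon. The optimised structures have O2-C6 at 2.40 Å at the transition state of the formyl member and O2-C6 at 2.37 Å at the transition state of the methyl member. In terms of bond order, the share of its change in bond order that O2-C6 has made at the transition state of the formyl member, 20%, and that at the transition state of the methyl member, 23%, are about the same.

The other forming bond is C9-C5. Its carbon C5 stands next to C6 and carries the methyl group in both members. C9-C5 at the transition state of the formyl member, 2.09 Å, is shorter than that bond at the transition state of the methyl member, 2.20 Å, and the share of its change in bond order that C9-C5 has made at the transition state of the formyl member, 37%, is larger than that at the transition state of the methyl member, 31%. Within the formyl member, at the transition state of the formyl member, C9-C5 is further along than O2-C6. The transition state is early in both members.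

The step ends in the ring product, where the reaction energy in electronic energy between the separate, relaxed molecules of the two sides at ωB97M-V/def2-TZVP//B3LYP-D3(BJ)/def2-SVP in the gas phase for the formyl member, -44.2 kcal/mol, is higher than that for the methyl member, -49.5 kcal/mol.

Does the distance of the forming bond at the transition state go along with the barrier here?

In this pair the lower barrier in electronic energy above the separated molecules at ωB97M-V/def2-TZVP//B3LYP-D3(BJ)/def2-SVP in the gas phase goes with the shorter C9-C5 distance at the transition state.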